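`FC(F)(F)[C:8]([CH:7]=[CH2:3])=[O:1].CCO[CH:6]=[CH2:4]>>CCO[C@@H:6]1[O:1][C:8](C(F)(F)F)=[CH:7][CH2:3][CH2:4]1`

`[CH2:3]=[CH:7][CH:8]=[O:1].CCO[CH:6]=[CH2:4]>>CCO[C@@H:6]1[O:1][CH:8]=[CH:7][CH2:3][CH2:4]1`

Each of the two reactions drawn here, read from left to right, is a hetero-Diels-Alder reaction of a heterodiene with an alkene.

The single change between the two structures lies at C8: the trifluoroacetyl member carries a trifluoromethyl group where the formyl member carries a hydrogen atom. The group on C7 is accordingly a trifluoroacetyl group in one member and a formyl group in the other. The heterodiene, spanning O1, C8, C7 and C3, is trifluoromethyl vinyl ketone in the trifluoroacetyl member and acrolein in the formyl member. The alkene in both is ethyl vinyl ether, with the ethoxy group on C6 and a methylene end at C4. In both reactions two bonds form, C3-C4 and O1-C6, and none breaks as drawn. C8-O1, C3-C7 and C4-C6 each drop to a single bond, while C7-C8 rises to a double bond. C8 takes part in neither new bond, but it is bonded directly to O1, so the trifluoromethyl group stands next to an atom that gains a bond. Each product is a six-membered ring of O1, C6, C4, C3, C7 and C8, with the ethoxy group on C6 and the ring double bond between C7 and C8.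

Either member's barrier starts from the separated molecules; two barriers that lie 1.0 kcal/mol or less apart count as too close to call; all barriers here come from one level, B3LYP-D3(BJ)/def2-SVP, in the gas phase; the geometries come from B3LYP-D3(BJ)/def2-SVP for both kinds of energy, the harmonic frequencies from the same level; the free energies are for 298.15 K, each molecule taken as an ideal gas at 1 atm; two freely moving molecules have become one body at the saddle point, which trades translation and rotation for vibration, and the free energy counts this trade where the electronic energy does not. Each member's transition state is the exo one; the endo paths are not compared here.

The barriers in electronic energy are 5.3 kcal/mol for the trifluoroacetyl member and 11.0 kcal/mol for the formyl member: the two lie 5.7 kcal/mol apart, and the trifluoroacetyl member has the lower barrier.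

For the trifluoroacetyl member the barrier in free energy is 19.9 kcal/mol, for the formyl member it is 25.5 kcal/mol; the gap is 5.6 kcal/mol, and the lower barrier is the trifluoroacetyl member's.

The barriers move by +14.6 kcal/mol for the trifluoroacetyl member and by +14.5 kcal/mol for the formyl member between electronic energy and free energy; the gap between the two, counted as the formyl member's barrier less the trifluoroacetyl member's, changes from +5.7 kcal/mol to +5.6 kcal/mol, by 0.1 kcal/mol.

With 110 pairs of 138 reactions of this class counted, barriers move by 14.5 kcal/mol in the median, gaps by 0.2 kcal/mol, each taken without its sign; in eight of ten pairs the gap moves by 0.4 kcal/mol at most; where the gap is called in electronic energy, in 65 pairs, the order holds in free energy in 64, turns in none and is too close to call in 1; the class's count takes in this pair too.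

As for a further pair of this class, carry the gap over from electronic energy to free energy unchanged and allow 0.4 kcal/mol, which covers eight cases of ten; against a gap's 0.2 kcal/mol, a barrier's own median move is 14.5 kcal/mol: twice as much or more; what is counted is what the change of the kind of energy does to a pair's gap, not the error of the harmonic treatment.

Here the gap moves by 0.1 kcal/mol, which is within the allowance of 0.4 kcal/mol; the trifluoroacetyl member has the lower barrier in electronic energy and in free energy alike: the order holds.

How often such an estimate holds was counted on some computed cases of the class; for further cases it may hold less often.

Outside that comparison, on the same geometries, the more reliable ωB97M-V/def2-TZVP gives electronic barriers of 12.8 kcal/mol for the trifluoroacetyl member and 18.6 kcal/mol for the formyl member.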